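Both paths start from the same two molecules, the ketene `O=[C:2]=[C:8](Cl)Cl` and the alkyne `COC(=O)C[C:1]#[C:5]C(F)(F)F`. Each joins them into a four-membered ring in one reaction step, and the ring carries a carbonyl group, two chlorines, a trifluoromethyl group and the ester arm.

Labels, to keep them straight. C2 is the carbonyl carbon of the ketene and C8 is the carbon with the two chlorines, doubly bonded to C2. In the alkyne, C1 carries the methylene that leads to the ester group, and C5 carries the trifluoromethyl group. These labels mean the same atoms in both products. Whichever way the ring closes, C8-C2 drops to a single bond. C1-C5 is triple in the alkyne and double in each product. The oxygen stays on C2, the chlorines stay on C8, and the ester group is untouched. All of that is common ground.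

The fork is in which alkyne carbon meets which ketene carbon. The heavier-group carbon to carbonyl carbon path is `O=[C:2]=[C:8](Cl)Cl.COC(=O)C[C:1]#[C:5]C(F)(F)F>>COC(=O)C[C:1]1=[C:5](C(F)(F)F)[C:8](Cl)(Cl)[C:2]1=O`. Here C8-C5 forms and C2-C1 forms, and the product is `COC(=O)C[C:1]1=[C:5](C(F)(F)F)[C:8](Cl)(Cl)[C:2]1=O`, with the carbonyl carbon bonded to the carbon that bears the ester arm. The lighter-group carbon to carbonyl carbon path is `O=[C:2]=[C:8](Cl)Cl.COC(=O)C[C:1]#[C:5]C(F)(F)F>>COC(=O)C[C:1]1=[C:5](C(F)(F)F)[C:2](=O)[C:8]1(Cl)Cl`. Here C8-C1 forms and C2-C5 forms, and the product is `COC(=O)C[C:1]1=[C:5](C(F)(F)F)[C:2](=O)[C:8]1(Cl)Cl`, with the carbonyl carbon bonded to the carbon that bears the trifluoromethyl group. The same four carbons make up both rings, in a different sequence: C1, C5, C8, C2 in one and C1, C5, C2, C8 in the other.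

Open questions. How far has each new bond come at each transition state? Does one bond of each pair run ahead of its partner? How high is each barrier? What tells the two transition states apart?

For the progress figures, by bond order is meant the Wiberg bond order in the IAO basis, at B3LYP-D3(BJ)/def2-SVP.

Start with the heavier-group carbon to carbonyl carbon path. C8-C5 has covered 15% of the way to its product bond order at the transition state of the heavier-group carbon to carbonyl carbon path, and C2-C1 has covered 54% of the way to its product bond order. Which of the pair stands further along here? At the transition state of the heavier-group carbon to carbonyl carbon path, C2-C1 is further along than C8-C5. The same structure shows a synchronicity of 0.43 at the transition state of the heavier-group carbon to carbonyl carbon path.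

Now the same questions for the lighter-group carbon to carbonyl carbon path. C8-C1 has covered 8% of the way to its product bond order at the transition state of the lighter-group carbon to carbonyl carbon path, and C2-C5 has covered 41% of the way to its product bond order. The pair can be ordered here as well: at the transition state of the lighter-group carbon to carbonyl carbon path, C2-C5 is further along than C8-C1. Its saddle point shows a synchronicity of 0.32 at the transition state of the lighter-group carbon to carbonyl carbon path.

Where do these two structures stand on the way from reactants to products? The transition state is early in both paths.

Next, the heights of the two saddle points, and the convention for every energy in these notes: here the level is ωB97M-V/def2-TZVP//B3LYP-D3(BJ)/def2-SVP in the gas phase, energies are told in electronic energy and a barrier is measured from the separated molecules, save where something else is named. From the heavier-group carbon to carbonyl carbon path to the lighter-group carbon to carbonyl carbon path the barrier in electronic energy above the separated molecules at ωB97M-V/def2-TZVP//B3LYP-D3(BJ)/def2-SVP in the gas phase goes down by 6.2 kcal/mol, from 22.9 kcal/mol to 16.7 kcal/mol. With both barriers on the page, the lighter-group carbon to carbonyl carbon path is favoured over the heavier-group carbon to carbonyl carbon path, of the paths computed. The level used for the geometries gives its own pair of barriers: the barrier in electronic energy above the separated molecules at B3LYP-D3(BJ)/def2-SVP in the gas phase on the heavier-group carbon to carbonyl carbon path, 13.4 kcal/mol, is higher than that on the lighter-group carbon to carbonyl carbon path, 8.9 kcal/mol. Each path also has its overall energy change: the reaction energy in electronic energy between the separate, relaxed molecules of the two sides at ωB97M-V/def2-TZVP//B3LYP-D3(BJ)/def2-SVP in the gas phase on the lighter-group carbon to carbonyl carbon path, -58.8 kcal/mol, is lower than that on the heavier-group carbon to carbonyl carbon path, -57.0 kcal/mol.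

Back to the structures of the two saddle points. How do they compare in the progress of the forming bonds? The mean share of their change in bond order that the two forming bonds have made at the transition state of the lighter-group carbon to carbonyl carbon path, 24%, is smaller than that at the transition state of the heavier-group carbon to carbonyl carbon path, 34%. And how evenly does each pair of new bonds share its progress? The synchronicity at the transition state of the heavier-group carbon to carbonyl carbon path, 0.43, is larger than that at the transition state of the lighter-group carbon to carbonyl carbon path, 0.32.

Does the mean share of bond-order change at the transition state go along with the barrier in this pair?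

In this pair the lower barrier in electronic energy above the separated molecules at ωB97M-V/def2-TZVP//B3LYP-D3(BJ)/def2-SVP in the gas phase goes with the smaller mean share of their change in bond order that the two forming bonds have made at the transition state.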